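`C=C/[CH:3]=[N+:6](\C)[CH2-:1].C[C:9]#[C:5]CO>>C=C[C@H:3]1[N:6](C)[CH2:1][C:5](CO)=[C:9]1C`

`C/[N+:6]([CH2-:1])=[CH:3]\C.C[C:9]#[C:5]CO>>C[N:6]1[CH2:1][C:5](CO)=[C:9](C)[C@H:3]1C`

The pair shown is made of two reactions of a single class: from left to right as drawn, a 1,3-dipolar cycloaddition of an azomethine ylide to an alkyne each time.

The vinyl member and the methyl member have the same alkyne on the left-hand side, with a methyl group on C9 and a hydroxymethyl group on C5. Each also has an azomethine ylide there, built on the atoms C1, N6 and C3. In this ylide, C1 is a methylene end with a formal negative charge, N6 carries a methyl group and a formal positive charge, and C3 is joined to N6 by a double bond. The right-hand side of each reaction is one uncharged molecule with a five-membered ring of N6, C1, C5, C9 and C3. In both reactions, C3-C9 and C1-C5 are new bonds. The double bond C3-N6 of the left-hand side is a single bond on the right-hand side, and the triple bond C9-C5 is a double bond there. The formal charges on C1 and N6 are gone. The one group that is changed is the group on C3: a vinyl group in the vinyl member, a methyl group in the methyl member. On both sides of each reaction this group stands directly on C3, an atom whose bonds change. On the right-hand side, C3 is the ring atom between N6 and C9.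

The level B3LYP-D3(BJ)/def2-SVP and electronic energy are common to the four reaction energies; in the solvent model no structure is relaxed again: reactants and products stand as optimised in the gas phase; which member has the lower, that is the more negative, reaction energy is said only for differences above 1.0 kcal/mol; right-hand side less left-hand side, taken between the separate, relaxed molecules of the two sides: that is either member's reaction energy.

Taken in the gas phase, the reaction energy is -77.5 kcal/mol in the vinyl member's case and -88.6 kcal/mol in the methyl member's: the methyl member is lower in reaction energy by 11.1 kcal/mol.

The vinyl member's reaction energy in a conductor-like polarizable continuum model of acetonitrile amounts to -72.9 kcal/mol, the methyl member's to -85.3 kcal/mol; the methyl member's reaction energy is the lower of the two, by 12.4 kcal/mol.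

On paper, the methyl member's reaction forwards and the vinyl member's backwards add up to an exchange, whose energy is the methyl member's reaction energy less the vinyl member's.

The step from the gas phase to the conductor-like model of acetonitrile changes the reaction energy of the vinyl member by +4.6 kcal/mol and that of the methyl member by +3.3 kcal/mol; the difference was -11.1 kcal/mol and becomes -12.4 kcal/mol: a change of 1.3 kcal/mol.

The count for this class covers 545 pairs built from 374 reactions: by size, reaction energies shift by 4.2 kcal/mol in the median and differences change by 0.8 kcal/mol; eight in ten differences change by no more than 1.5 kcal/mol; of 468 pairs with a lower member in the gas phase, that member is still the lower in the conductor-like model of acetonitrile in 444, the other one in none, and the call is too close in 24; this pair was itself counted.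

Given a further pair from this class, no correction is applied: the difference in the gas phase is taken over in the conductor-like model of acetonitrile, and eight times out of ten that misses by 1.5 kcal/mol or less; of the 468 ranked pairs the ranking survives in 444; one reaction energy alone shifts by 4.2 kcal/mol in the median, at least double the 0.8 kcal/mol of a difference; the counts compare one setting with the other and give no verdict on the continuum model.

Carried over unchanged, this pair's difference would be off by 1.3 kcal/mol, within the 1.5 kcal/mol allowed; and the methyl member keeps the lower reaction energy from the gas phase to the conductor-like model of acetonitrile.

How often such an estimate holds was counted on some computed cases of the class; for further cases it may hold less often.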